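On seeing `C1C(C1)C[N:2](CCNc1ccnc2cc(ccc21)Cl)CCC[CH2:3][Br:5]>>C1CC1C[N+:2]1(CCNc2c3ccc(Cl)cc3ncc2)[CH2:3]CCC1.[Br-:5]`, the forecaster reasoned that pulling a positive nitrogen and a bromide apart in the gas phase should cost much energy.

What happens here is a displacement of bromide by an amine of the same chain, which closes a ring.

The drawing gives the essentials. The bromine sits at the tip of a four-carbon chain on a tertiary nitrogen, and that nitrogen also carries a cyclopropylmethyl group and a two-carbon link to the amino group on the chlorine-bearing ring system. N2-C3 forms and C3-Br5 breaks. The cation on the right carries a new five-membered ring, and the second product is bromide.

The forecaster expected the cost of parting the charges to show in the barrier, even with a weak carbon-bromine bond and a good leaving group. Several things should pull that barrier down. The tether would hold the nitrogen near C3, and five-membered closure should be the most favorable ring size for the attack. The forecaster judged the tertiary amine a strong nucleophile. It reasoned, mistakenly, that the large ring system could help spread the positive charge, when in fact the saturated link keeps that system out of conjugation with N2.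

For the transition state, the forecaster pictured a late one. The forecaster argued that charge separation would have to go far before the energy turned over. C3-Br5 should therefore be well stretched, and N2-C3 should be fairly short with help from the tether.

The neural network potential OrbMol v2 provided energies and structures. The measure is gas-phase electronic energy, from the minimum on the reactant side.

What is the barrier? The computation yields a 25.5 kcal/mol barrier. The blind guess of 23.0 kcal/mol for the barrier was 2.5 kcal/mol too low. The path was followed from a single starting conformer.

The energy balance of the step is a -6.9 kcal/mol reaction energy, between the minima at either end, where the products remain together as an ion pair.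

Now the geometry. The Wiberg bond orders stem from GFN2-xTB. The saddle point shows an N2-C3 bond order of 0.30 at the transition state beside a C3-Br5 bond order of 0.57.

What distances go with those bond orders? For the bond to bromine, the reactant has C3-Br5 measuring 1.95 Å in the path's first minimum, and the computed saddle point shows a C3-Br5 length of 2.47 Å at the transition state. The forecast of 2.60 Å for C3-Br5 turned out 0.13 Å too long.

The new bond in the product has N2-C3 at 1.53 Å at the path's end. The saddle point shows an N2-C3 length of 2.07 Å at the saddle. The guess of 2.05 Å for N2-C3 came out 0.02 Å too short. The potential was trained to match ωB97M-V/def2-TZVPD.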